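Which bonds, named by their atom labels, have to be made and broken in the step `[H]/N=C(/N)[CH2:1][C:6]([OH:2])=[CH2:8]>>[H]/N=C(/N)[CH2:1][CH2:8]/[C-:6]=[O+:2]/[H]`? This step is classed by the bonds that change in it: a carbon-carbon bond forms, a carbon-carbon bond breaks, a carbon-oxygen single bond becomes a double bond and a carbon-carbon double bond becomes a single bond; the other members are steps that start from one molecule, taken from a public data set and computed anew, that share this pattern. Membership goes by the changing bonds and by which of them share an atom, not by what else the molecule bears; the largest member has 10 non-hydrogen atoms.

The answer starts with the two bonds at C1: C1-C8 forms and C1-C6 breaks. In the same step C6-O2 rises to a double bond and C6-C8 drops to a single bond. The reactant is one open-chain molecule, an enol. Its chain begins at an amidine carbon, which carries an imine nitrogen with its hydrogen and an amino nitrogen. That carbon is joined to the methylene carbon C1, which bears two hydrogens. C1 is bonded to C6, and C6 bears the hydroxyl oxygen O2 and a double bond to the terminal methylene carbon C8. The product is again one open chain, and what is new in it is the link from C1 to C8. C8 now stands as a methylene carbon between C1 and C6. C6 is the end of the chain: it bears C8 and O2 alone, with a formal negative charge and no hydrogen. O2 bears its hydrogen and a formal positive charge, and the molecule stays neutral overall.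

One level throughout, B3LYP-D3(BJ)/def2-SVP, gas phase, geometries and harmonic frequencies included; in this class one molecule passes through the saddle point; each barrier is taken from the minimum at the reactant end of the path. To the electronic barrier is added the change in zero-point energy, the energy that a molecule's vibrations keep even at absolute zero. With zero-point energy the barrier of this step reads 80.2 kcal/mol, in electronic energy 82.0 kcal/mol: they differ by the correction, -1.8 kcal/mol. 65 steps of the class are counted: their median correction is -1.9 kcal/mol, and four of five run from -2.5 kcal/mol to -1.4 kcal/mol; this step's correction lies inside that range. To estimate a further step of this class, take 1.9 kcal/mol off its electronic barrier and expect to be within 0.6 kcal/mol, as for at least four in five counted steps. On this step the rule predicts 80.1 kcal/mol, the calculation finds 80.2 kcal/mol, 0.1 kcal/mol away, inside the margin.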